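`CC(Cl)=[C:1]=[O:7].O=[C:2]=[CH:4]Br`

C4-C1 forms, and C2-O7 forms. C4-C2 drops to a single bond, and C1-O7 drops to a single bond. C1 and O7 come from `CC(Cl)=[C:1]=[O:7]`, a ketene with chlorine and a methyl group on the carbon next to C1. C2 and C4 come from `O=[C:2]=[CH:4]Br`, where C4 carries the bromine. The product holds a four-membered ring of C1, O7, C2 and C4. C2 keeps its outer oxygen as a carbonyl group, and the carbon with chlorine and methyl stays double-bonded to C1 outside the ring.

What kind of step is this, read from the drawing?

The step drawn here, read from left to right, is a [2+2] cycloaddition of two ketenes to a 4-alkylidene beta-lactone (the diketene type).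

Which structures carry the energies of this step? The saddle point and the minima on both sides were optimised at B3LYP-D3(BJ)/def2-SVP. Every other level here is a single point on those geometries.

How high is the barrier at the geometry's own level? Unless something else is named, an energy here is an electronic energy at B3LYP-D3(BJ)/def2-SVP in the gas phase, and a barrier is counted from the separated molecules. For the climb from the two ketenes to the saddle point, the calculation finds a barrier of 14.2 kcal/mol in electronic energy above the separated molecules at B3LYP-D3(BJ)/def2-SVP in the gas phase.

What barrier does each of the other levels give? A first single point on the optimised structures yields a barrier of 18.7 kcal/mol in electronic energy above the separated molecules at B3LYP/6-31G(d)//B3LYP-D3(BJ)/def2-SVP in the gas phase. Next comes a barrier of 12.7 kcal/mol in electronic energy above the separated molecules at B3LYP-D3(BJ)/6-31G(d)//B3LYP-D3(BJ)/def2-SVP in the gas phase. Another functional brings a barrier of 12.3 kcal/mol in electronic energy above the separated molecules at PBE0-D3(BJ)/def2-SVP//B3LYP-D3(BJ)/def2-SVP in the gas phase. A change of its basis set brings a barrier of 12.8 kcal/mol in electronic energy above the separated molecules at PBE0-D3(BJ)/def2-TZVP//B3LYP-D3(BJ)/def2-SVP in the gas phase. A third functional assigns the saddle point a barrier of 16.9 kcal/mol in electronic energy above the separated molecules at M06-2X/def2-TZVP//B3LYP-D3(BJ)/def2-SVP in the gas phase.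

What reaction energy belongs to the ring product at each level? The geometry's own level assigns the step a -39.0 kcal/mol reaction energy in electronic energy between the separate, relaxed molecules of the two sides at B3LYP-D3(BJ)/def2-SVP in the gas phase. The first single point has a -35.6 kcal/mol reaction energy in electronic energy between the separate, relaxed molecules of the two sides at B3LYP/6-31G(d)//B3LYP-D3(BJ)/def2-SVP in the gas phase. Next comes a -40.6 kcal/mol reaction energy in electronic energy between the separate, relaxed molecules of the two sides at B3LYP-D3(BJ)/6-31G(d)//B3LYP-D3(BJ)/def2-SVP in the gas phase. The second functional brings a -46.6 kcal/mol reaction energy in electronic energy between the separate, relaxed molecules of the two sides at PBE0-D3(BJ)/def2-SVP//B3LYP-D3(BJ)/def2-SVP in the gas phase. With its other basis set, the ring product stands at a -42.1 kcal/mol reaction energy in electronic energy between the separate, relaxed molecules of the two sides at PBE0-D3(BJ)/def2-TZVP//B3LYP-D3(BJ)/def2-SVP in the gas phase. The third functional gives the step a -37.8 kcal/mol reaction energy in electronic energy between the separate, relaxed molecules of the two sides at M06-2X/def2-TZVP//B3LYP-D3(BJ)/def2-SVP in the gas phase.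

By how much, and in which direction, does each barrier stand apart from the one at the geometry's own level? The levels keep their order here. For the first single point, set against B3LYP-D3(BJ)/def2-SVP, B3LYP/6-31G(d)//B3LYP-D3(BJ)/def2-SVP raises the barrier, counted from the separated molecules, by 4.5 kcal/mol, both in electronic energy in the gas phase. For the next, set against B3LYP-D3(BJ)/def2-SVP, B3LYP-D3(BJ)/6-31G(d)//B3LYP-D3(BJ)/def2-SVP lowers the barrier, counted from the separated molecules, by 1.5 kcal/mol, both in electronic energy in the gas phase. Turning to the second functional, set against B3LYP-D3(BJ)/def2-SVP, PBE0-D3(BJ)/def2-SVP//B3LYP-D3(BJ)/def2-SVP lowers the barrier, counted from the separated molecules, by 1.9 kcal/mol, both in electronic energy in the gas phase. With its other basis set, set against B3LYP-D3(BJ)/def2-SVP, PBE0-D3(BJ)/def2-TZVP//B3LYP-D3(BJ)/def2-SVP lowers the barrier, counted from the separated molecules, by 1.4 kcal/mol, both in electronic energy in the gas phase. For the third functional, set against B3LYP-D3(BJ)/def2-SVP, M06-2X/def2-TZVP//B3LYP-D3(BJ)/def2-SVP raises the barrier, counted from the separated molecules, by 2.8 kcal/mol, both in electronic energy in the gas phase.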